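Question: for the rearrangement `C[C:2](C[NH:9][C:6](=O)O)=[O:4]>>C[C:2]1([O:4][C:6](=O)O)C[NH:9]1`, what does a reader of the structures alone say about the barrier, about the lengths of C6-O4 and N9-C6 at the saddle point and about its position on the path, and what does the calculation return on each item?

The forecaster thought at once of a carboxy group that walks from nitrogen to oxygen while the rest of the chain closes a small ring. The drawn structures say this much. In the reactant `C[C:2](=[O:4])C[NH:9][C:6](=O)O` the nitrogen N9 carries the carboxy carbon C6, and one methylene group separates it from the ketone carbon C2. In the product `C[C:2]1([O:4][C:6](=O)O)C[NH:9]1` the atoms N9, C2 and that methylene carbon make a three-membered ring, and O4 carries the carboxy group. The changes are these: N9-C2 forms, C6-O4 forms, N9-C6 breaks, and C2-O4 drops to a single bond.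

The forecaster reasoned that the cyclic arrangement needed for all this would be awkward. It reasoned that N9 would have to bend toward C2 while its lone pair was still shared with the carbonyl group at C6, and that O4 would have to reach across to C6 while C2 gave up its double bond. The forecaster argued that the conjugation between N9 and C6 would be sacrificed and that the small-ring product should lie above the open chain in energy. A very high barrier was therefore expected, above what a simple addition or a proton transfer would need. The forecaster concluded that a costly product should pull the transition state toward itself, so that it would come late on the path. It expected N9-C6 there to be clearly stretched yet still intact, and it expected C6-O4 to be fairly short already.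

Now the calculation, geometry before energy. The reacting atoms N9, C2, O4 and C6 form a ring of four atoms at the saddle point. The bond to be given up starts with an N9-C6 distance of 1.36 Å at the reactant end of the path, and the optimised saddle point shows an N9-C6 distance of 1.59 Å at the transition state. On this bond, the forecast of 1.75 Å for N9-C6 is 0.16 Å longer than the calculated value. For the new link between the carboxy carbon and the ketone oxygen the computed structure has a C6-O4 distance of 1.74 Å, on the way to a C6-O4 distance of 1.34 Å at the product end of the path. The blind forecast of 1.85 Å for C6-O4 at the transition state is 0.11 Å longer than the calculated value and counts as a hit.

The ring-closing bond completes the geometry: its computed values are an N9-C2 distance of 1.55 Å and an N9-C2 distance of 1.43 Å at the product end of the path.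

How far has each bond come? For what follows, charges are IAO charges and bond orders are Wiberg bond orders in the IAO basis. In the calculation N9-C2 stands at 75% of its change in bond order at the transition state, while C6-O4 stands at 45% of its change in bond order and N9-C6 stands at 41% of its change in bond order. On average the three forming and breaking bonds stand at 53% of their change in bond order. Concerning the place of the saddle point on the path, the blind forecast that the transition state would be late does not hold: this is a central transition state.

The charges of the two atoms that trade partners can be set side by side. The calculation assigns O4 with a charge of -0.40 e at the reactant end of the path and O4 with a charge of -0.53 e at the transition state. The nitrogen appears as N9 with a charge of -0.35 e at the reactant end of the path and as N9 with a charge of -0.24 e at the transition state.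

Last comes the energy, and a convention is needed: what follows is electronic energy at B3LYP-D3(BJ)/def2-SVP in the gas phase wherever nothing else is named, with each barrier counted from the minimum at the reactant end of the path. Between the two ends the calculation finds a 35.6 kcal/mol reaction energy in electronic energy between the minima at the two ends of the path at B3LYP-D3(BJ)/def2-SVP in the gas phase. Single points on the same geometries yield a barrier of 67.0 kcal/mol in electronic energy above the minimum at the reactant end of the path at M06-2X/def2-TZVP//B3LYP-D3(BJ)/def2-SVP in the gas phase. A second functional returns a barrier of 67.6 kcal/mol in electronic energy above the minimum at the reactant end of the path at ωB97M-V/def2-TZVP//B3LYP-D3(BJ)/def2-SVP in the gas phase. The climb at the level of the geometries comes out as a barrier of 71.4 kcal/mol in electronic energy above the minimum at the reactant end of the path at B3LYP-D3(BJ)/def2-SVP in the gas phase. As to that height, the blind forecast of 52.0 kcal/mol for the barrier in electronic energy above the minimum at the reactant end of the path at B3LYP-D3(BJ)/def2-SVP in the gas phase lies 19.4 kcal/mol under the calculated value.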